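I start with the drawing. The chloro reaction is `[BH3-:9][NH3+:1].CC(C)(Cl)[CH:6]=[O:7]>>[BH2:9][NH2:1].CC(C)(Cl)[CH2:6][OH:7]`. The 2-furyl reaction is `[BH3-:9][NH3+:1].CC(C)(c1ccco1)[CH:6]=[O:7]>>[BH2:9][NH2:1].CC(C)(c1ccco1)[CH2:6][OH:7]`. In both, the aldehyde carbon C6 carries one hydrogen and is joined to a carbon with two methyl groups. That neighbouring carbon holds the varied group: a chlorine atom in one member, a 2-furyl ring in the other. It sits next to C6, and no bond to it forms or breaks.

I fix the bonds now. H1 leaves N1 and goes to O7. H9 leaves B9 and goes to C6. So H1-O7 and H9-C6 form, while H1-N1 and B9-H9 break. C6-O7 drops to a single bond.

Now for what one would expect from the structures. The forecaster reasoned that hydride delivery to C6 would control the rate. The forecaster reasoned that a group pulling electron density out of the carbonyl would make C6 more electrophilic. The forecaster judged that this should outweigh a less basic O7. Chlorine should withdraw strongly by induction, and the 2-furyl group should withdraw less. The forecaster expected the chloro member to have the lower barrier, and it guessed a figure for the gap.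

What follows is electronic energy at ωB97M-V/def2-TZVP on geometries from B3LYP-D3(BJ)/def2-SVP in the gas phase wherever nothing else is named, with each barrier counted from the separated molecules. The blind forecast that the chloro member would have the lower barrier holds: the barrier in electronic energy above the separated molecules at ωB97M-V/def2-TZVP//B3LYP-D3(BJ)/def2-SVP in the gas phase for the chloro member, 2.0 kcal/mol, is lower than that for the 2-furyl member, 3.9 kcal/mol. On the size of the gap, the blind forecast of 1.5 kcal/mol for the gap by which the chloro member would lie below the other, both barriers taken in electronic energy above the separated molecules at ωB97M-V/def2-TZVP//B3LYP-D3(BJ)/def2-SVP in the gas phase, came out 0.4 kcal/mol too small, which counts as a hit. Taking the swap of the group as the one change, the barrier in electronic energy above the separated molecules at ωB97M-V/def2-TZVP//B3LYP-D3(BJ)/def2-SVP in the gas phase of the chloro member lies 1.9 kcal/mol below that of the 2-furyl member.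

Next I look at each saddle point, bond by bond. By bond order is meant the Wiberg bond order in the IAO basis, at B3LYP-D3(BJ)/def2-SVP. The group stands next to C6. I go to the side of H9 now, the hydrogen moving from boron to carbon. The two members are about the same in the H9-C6 distance, the B9-H9 distance and the mean share of their change in bond order that the four forming and breaking bonds have made, all at the transition state. I commit to that and move on.

That leaves the side of H1, the hydrogen on N1. The calculation finds that H1-O7 at the transition state of the 2-furyl member, 1.36 Å, is shorter than that bond at the transition state of the chloro member, 1.43 Å. H1-N1 at the transition state of the chloro member, 1.11 Å, is shorter than that bond at the transition state of the 2-furyl member, 1.15 Å.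

I sort each member's own bonds now, with the 2-furyl member up. At the transition state of the 2-furyl member, H1-O7 and H1-N1 are about equally far along. B9-H9 and H9-C6 are about equally far along at the transition state of the 2-furyl member.

Then the chloro member. H1-O7 and H1-N1 are about equally far along at the transition state of the chloro member. At the transition state of the chloro member, B9-H9 and H9-C6 are about equally far along. At the transition state of the chloro member, H1-O7 is less advanced than H9-C6.

Next, how evenly do the four bonds change? The synchronicity at the transition state of the chloro member, 0.81, is smaller than that at the transition state of the 2-furyl member, 0.88. Where on the path do the saddle points stand? The transition state is early in both members. And where does the step end? The reaction energy in electronic energy between the separate, relaxed molecules of the two sides at ωB97M-V/def2-TZVP//B3LYP-D3(BJ)/def2-SVP in the gas phase for the chloro member, -27.3 kcal/mol, is lower than that for the 2-furyl member, -24.9 kcal/mol.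

One question remains for me. Does the H1-O7 distance at the transition state go along with the barrier here?

In this pair the lower barrier in electronic energy above the separated molecules at ωB97M-V/def2-TZVP//B3LYP-D3(BJ)/def2-SVP in the gas phase goes with the longer H1-O7 distance at the transition state.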